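The bonds that have to be made and broken stand in the reaction `C[C:3]1(C)OC(N)[C:7]1(O)[OH:9]>>C[CH:3](C)OC(N)[C:7](O)=[O:9]`: C3-H9 forms, O9-H9 breaks and C3-C7 breaks. A class means here the same pattern of bonds that form, break or change their order, between the same elements; its members are steps of two public data sets, computed anew. The reactant `C[C:3]1(C)OC(N)[C:7]1(O)[OH:9]` is an oxetane, a saturated ring of four atoms: one oxygen and three carbons. C3 is a ring carbon bonded to the ring oxygen and to C7, and it carries two methyl groups. C7, its neighbour in the ring, carries two hydroxyl groups, and this makes it the carbon of a geminal diol. O9 is the oxygen of one of these hydroxyl groups and H9 is its hydrogen. The fourth ring atom is a carbon that stands between the ring oxygen and C7; it bears an amino group and one hydrogen, and none of its bonds is on the list of those that change. In this single step O9-H9 breaks, C3-H9 forms and C3-C7 breaks, which opens the ring. C7-O9 rises to a double bond. Two bonds thus break and one forms. At the saddle point the reacting atoms form a ring of four atoms: C3, H9, O9 and C7. The product `C[CH:3](C)OC(N)[C:7](=[O:9])O` is an open chain and an isomer of the reactant. Its new features are an isopropyl ether, in which C3 bears the former H9, and a carboxylic acid group, in which C7 bears the doubly bonded O9.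
On geometries from B3LYP-D3(BJ)/def2-SVP throughout: electronic energies in the gas phase, with barriers from the minimum at the reactant end of the path. Between M06-2X/def2-TZVP and ωB97M-V/def2-TZVP this step's barrier moves by -0.4 kcal/mol: from 68.5 kcal/mol to 68.1 kcal/mol. Over 194 steps of the class, computed alike, that change has a median of -0.3 kcal/mol; its middle eight tenths run from -1.2 kcal/mol to 0.0 kcal/mol: this step lies inside that span. The class's median move, -0.3 kcal/mol, is small: what counts on a next step of this class computed alike is the allowance: the barrier at M06-2X/def2-TZVP with the median added came within 0.9 kcal/mol of the barrier at ωB97M-V/def2-TZVP in eight of ten or more of these steps. For this step the sum is 68.2 kcal/mol and the barrier at ωB97M-V/def2-TZVP 68.1 kcal/mol: 0.1 kcal/mol apart, within the allowance; with nothing added the two barriers lie 0.4 kcal/mol apart; this step is itself among the 194 steps counted.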